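`Cl[C:9]#[N+:7][O-:6].CC/[CH:3]=[CH:5]\C>>CC[C@@H:3]1[O:6][N:7]=[C:9](Cl)[C@@H:5]1C`

`Cl[C:9]#[N+:7][O-:6].C[Si](C)(C)/[CH:3]=[CH:5]\C>>C[Si](C)(C)[C@H:3]1[O:6][N:7]=[C:9](Cl)[C@H:5]1C`

The two reactions shown share their class: either one, taken from left to right as drawn, is a 1,3-dipolar cycloaddition of a nitrile oxide to an alkene.

The single change between the two reactions is the group on C3: an ethyl group in the ethyl member, a trimethylsilyl group, bound through its silicon, in the trimethylsilyl member. The left-hand side of each member holds two separate molecules. One is the same in both: the nitrile oxide, a line of O6, N7 and C9 with a chlorine on C9, a positive formal charge on N7 and a negative one on O6. The other is the alkene, with C3 doubly bonded to C5 and a methyl group on C5. The right-hand side of each member holds one molecule, with a ring of five atoms: C3, O6, N7, C9 and C5. Two bonds form, alike in both members: C9-C5 and O6-C3. C5-C3 drops to a single bond, C9-N7 is triple on the left and double on the right, and the formal charges are gone. On both sides the changed group sits directly on an atom whose bonds change: on the left on a carbon of the double bond, on the right on the ring carbon bonded to O6.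

The reaction energies compared are electronic ones, for the gas phase; at neither level is a structure relaxed again: reactants and products stand as optimised at B3LYP-D3(BJ)/def2-SVP; a difference of 1.0 kcal/mol or less is too close to call; above that, the lower reaction energy is the more negative or less positive one; for both members the reaction energy is taken between the separate, relaxed molecules of the two sides, right-hand side less left-hand side.

The ethyl member has a reaction energy of -48.8 kcal/mol at B3LYP/def2-SVP, the trimethylsilyl member one of -45.4 kcal/mol, so that the ethyl member lies 3.4 kcal/mol lower.

The reaction energies at B3LYP-D3(BJ)/def2-SVP are -55.6 kcal/mol (the ethyl member) and -52.6 kcal/mol (the trimethylsilyl member); the two differ by 3.0 kcal/mol, with the ethyl member the lower.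

The trimethylsilyl member's reaction energy less the ethyl member's equals the energy of an exchange on paper, in which the trimethylsilyl member's reaction runs forwards and the ethyl member's backwards.

Putting B3LYP-D3(BJ)/def2-SVP in place of B3LYP/def2-SVP shifts the ethyl member's reaction energy by -6.8 kcal/mol and the trimethylsilyl member's by -7.2 kcal/mol; the difference reads +3.4 kcal/mol at B3LYP/def2-SVP and +3.0 kcal/mol at B3LYP-D3(BJ)/def2-SVP and so changes by 0.4 kcal/mol.

Within the class (865 counted pairs from 961 reactions), signs aside, the median is 7.4 kcal/mol for a reaction energy's shift and 0.6 kcal/mol for a difference's change, and 1.3 kcal/mol bounds the change in eight pairs out of ten; of 597 pairs with a lower member at B3LYP/def2-SVP, that member is still the lower at B3LYP-D3(BJ)/def2-SVP in 528, the other one in 8, and the call is too close in 61; that count includes this pair.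

Looking ahead to the next pair of this class, carry the difference at B3LYP/def2-SVP over unchanged; eight times out of ten the difference at B3LYP-D3(BJ)/def2-SVP lies within 1.3 kcal/mol of that; the ranking is kept in 528 of 597 ranked pairs; one reaction energy alone shifts by 7.4 kcal/mol in the median, at least double the 0.6 kcal/mol of a difference; whether either level is right in itself, these counts do not say.

For this pair the rule is off by 0.4 kcal/mol, a miss within the 1.3 kcal/mol that covers eight pairs in ten; at B3LYP/def2-SVP as at B3LYP-D3(BJ)/def2-SVP, the lower reaction energy belongs to the ethyl member.

How often such an estimate holds was counted on some computed cases of the class; for further cases it may hold less often.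

With the geometries unchanged, a better level, ωB97M-V/def2-TZVP, gives reaction energies of -62.9 kcal/mol for the ethyl member and -59.3 kcal/mol for the trimethylsilyl member.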